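I start with the drawing: `[CH:3]#[N+:5][S-:6].O=C(OCc1ccccc1)[CH:9]=[CH2:1]>>O=C(OCc1ccccc1)[C@@H:9]1[S:6][N:5]=[CH:3][CH2:1]1`. The forecaster thought of a short-lived, high-energy dipole meeting an electron-poor alkene. The step drawn here, read from left to right, is a 1,3-dipolar cycloaddition of a nitrile sulfide to an alkene. Partner A is `[CH:3]#[N+:5][S-:6]`, which bears C3, N5 and S6, and partner B is `[CH2:1]=[CH:9]C(=O)OCc1ccccc1`, which bears C1 and C9.

I read the atoms one by one. In partner A, C3 carries one hydrogen and is triple-bonded to N5. N5 carries the formal positive charge, and S6 on its other side carries the formal negative charge. In partner B, C1 is the methylene end of the double bond, and C9 bears the ester group. Two bonds must form: C3-C1 and S6-C9. C1-C9 drops to a single bond, and C3-N5 drops to a double bond. The product holds a five-membered ring, with the ester group on the carbon next to sulfur.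

Now I follow the forecast, one step at a time. What should set the barrier? The forecaster reasoned that the two partners would match well, and that this match should fix the height of the climb. What about the lengths? The forecaster judged that C3 would be the more electrophilic and more tightly bound end of the dipole. It expected C3 to close onto C1, the exposed and unsubstituted end of the alkene. The forecaster reasoned that the larger, softer S6 would reach toward C9 with a naturally long bond to carbon. And the look of the transition state? The forecaster argued that the energy released in forming two sigma bonds should bring the transition state early.

Three questions are open for me: the lengths, the height and the look of the transition state. I go to the calculation and take the lengths first. The optimised structure has C3-C1 at 2.23 Å at the transition state. The forecast of 2.20 Å for C3-C1 was 0.03 Å too short, which counts as a hit. I turn to the sulfur end. The same structure holds S6-C9 at 2.91 Å. The forecast of 2.55 Å for S6-C9 was 0.36 Å too short. For scale, I look at the finished ring, which has C3-C1 at 1.51 Å at the product end of the path and S6-C9 at 1.88 Å.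

Next comes the height. The level is ωB97M-V/def2-TZVP//B3LYP-D3(BJ)/def2-SVP in the gas phase and the energies are given in electronic energy, unless something else is named; a barrier is counted from the complex of the two partners. I want to see the climb at every level on hand before I settle on one. The barrier in electronic energy above the complex of the two partners in the gas phase, always with the saddle point and the minima on both sides as optimised at B3LYP-D3(BJ)/def2-SVP, comes to 8.1 kcal/mol at B3LYP-D3(BJ)/def2-SVP, 8.6 kcal/mol at B3LYP-D3(BJ)/6-31G(d), 8.6 kcal/mol at B3LYP-D3(BJ)/def2-TZVP, 12.4 kcal/mol at ωB97X-D/def2-TZVP and 11.4 kcal/mol at ωB97M-V/def2-TZVP. The blind forecast of 13.0 kcal/mol for the barrier in electronic energy above the complex of the two partners at ωB97M-V/def2-TZVP//B3LYP-D3(BJ)/def2-SVP in the gas phase was 1.6 kcal/mol too high, which counts as a hit. I look past the saddle point to the other end of the path, where I find a reaction energy in electronic energy between the minima at the two ends of the path at ωB97M-V/def2-TZVP//B3LYP-D3(BJ)/def2-SVP in the gas phase that comes to -46.5 kcal/mol.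

Now the cost of reaching the saddle point. What does each molecule pay to get into shape? The electronic distortion energy of partner B at B3LYP-D3(BJ)/def2-SVP in the gas phase, 4.5 kcal/mol, is smaller than that of partner A, 10.3 kcal/mol. Against that stands an electronic interaction energy of -15.0 kcal/mol between the two distorted partners at the transition state at B3LYP-D3(BJ)/def2-SVP in the gas phase. I check the frontier orbitals too. Partner A offers the HOMO of partner A at -6.3 eV at B3LYP-D3(BJ)/def2-SVP, and partner B offers the LUMO of partner B at -1.5 eV at B3LYP-D3(BJ)/def2-SVP. Which pairing of orbitals stands closer? The gap from the HOMO of partner A to the LUMO of partner B at B3LYP-D3(BJ)/def2-SVP, 4.8 eV, is smaller than the gap from the HOMO of partner B to the LUMO of partner A at B3LYP-D3(BJ)/def2-SVP, 6.3 eV.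

One question is left: the look of the transition state. Along the path the bonds change in one stage. How far have the bonds come? The charges are IAO charges and the bond orders are of Wiberg's kind, in the IAO basis, at B3LYP-D3(BJ)/def2-SVP. The transition state holds a bond order of 0.28 for C3-C1 at the transition state and a bond order of 0.18 for S6-C9. The two bonds drawn as multiple show a bond order of 2.23 for C3-N5 and a bond order of 1.65 for C1-C9. On average the two forming bonds stand at 24% of their change in bond order. The blind forecast that the transition state would be early holds: the transition state is early.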